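`C[CH:4]([NH:1]O)[CH:2](N)N`

A: On C2 sit two amino groups and the hydrogen H2; next door, C4 bears a methyl group and the hydroxylamino nitrogen N1. The step as drawn is `C[CH:4]([NH:1]O)[CH:2](N)N>>C[CH2:4][C:2](N)(N)[NH:1]O`.

B: Which bonds have to change?

A: C4-H2 forms and C2-N1 forms, while C2-H2 breaks and C4-N1 breaks. H2 and N1 trade carbons, and at the transition state the reacting atoms form a ring of four atoms.

B: What would one guess from the structures alone?

A: The forecaster reasoned that the hydroxylamino nitrogen would be a good bridging group. It reasoned that the lone pair of N1 should reach across to C2 while C4-N1 lengthened. It argued that the two amino groups would let C2 bear positive charge comfortably, so losing H2 should be the easy part. It expected C4-N1 to change before C2-H2. The forecaster pictured a single saddle crossed in two stages, with the nitrogen stage leading. The forecaster judged both ends similar in bonding type and expected a central transition state. A four-center exchange should be intrinsically expensive, and the two amino groups on C2 should lower the cost.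

B: On to the calculation. How are energies and bonds counted?

A: What follows is electronic energy at B3LYP-D3(BJ)/def2-SVP in the gas phase wherever nothing else is named, with each barrier counted from the minimum at the reactant end of the path. For the bonds, bond orders are Wiberg bond orders in the IAO basis.

B: Where does the transition state lie?

A: The transition state lies at 24% of the stretch of the path in which the bonds change.

B: Take all four bonds, C4-H2, C2-N1, C2-H2 and C4-N1. Where do they stand?

A: 25% into the stretch of the path in which the bonds change, the electronic energy at B3LYP-D3(BJ)/def2-SVP in the gas phase stands at 92.2 kcal/mol above the minimum at the reactant end of the path; C4-H2 is 1.54 Å long (bond order 0.41), C2-N1 is 2.50 Å long (0.03), C2-H2 is 1.78 Å long (0.19), C4-N1 is 2.12 Å long (0.37). The guess that N1 would bridge to C2 while C4-N1 lengthened does not hold: at this point C2-N1 has barely begun to form.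

B: How high is the barrier?

A: The climb comes out as a 99.2 kcal/mol barrier in electronic energy above the minimum at the reactant end of the path at ωB97M-V/def2-TZVP//B3LYP-D3(BJ)/def2-SVP in the gas phase. Beside it stands a 92.3 kcal/mol barrier in electronic energy above the minimum at the reactant end of the path at B3LYP-D3(BJ)/def2-SVP in the gas phase. The blind forecast of 45.0 kcal/mol for the barrier in electronic energy above the minimum at the reactant end of the path at B3LYP-D3(BJ)/def2-SVP in the gas phase was 47.3 kcal/mol too low.

B: And the position of the saddle?

A: The blind forecast that the transition state would be central holds: judged by how far the bond changes have come at the transition state, 45% on average (under 40% early, over 60% late), the transition state is central; the per cent of the stretch says where it lies on the way, which is another measure.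

B: Do the bonds change together or one after the other?

A: Along the path C4-N1 changes before C2-N1.

B: What about the sequence of C4-N1 and C2-H2?

A: The blind forecast that C4-N1 would change before C2-H2 along the path has the numbers leaning against it: near the transition state they put C2-H2 ahead, though not by enough on every measure for a firm call.

B: And the stages of the path?

A: The forecast that the path would run in two stages does not hold: the path has a single stage.

B: Now C2-N1. Where does it stand at the last point we follow?

A: 99% into the stretch of the path in which the bonds change, the electronic energy at B3LYP-D3(BJ)/def2-SVP in the gas phase stands at 16.4 kcal/mol above the minimum at the reactant end of the path; C4-H2 is 1.10 Å long (bond order 0.93), C2-N1 is 1.77 Å long (0.76), C2-H2 is 2.15 Å long (0.00), C4-N1 is 2.58 Å long (0.01). At 99% of that stretch the path is not yet at its end: the energy there lies 22.0 kcal/mol above the minimum at the product end of the path. The step comes out with a reaction energy of -5.6 kcal/mol in electronic energy between the minima at the two ends of the path at B3LYP-D3(BJ)/def2-SVP in the gas phase.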